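What has to happen to the bonds in `COC[NH2+:3][BH3-:6].C/[CH:1]=[N:2]/C>>COC[NH:3][BH2:6].C[CH2:1][NH:2]C`, and how does the path run from one end to the other?

Let us take it slowly and start with the bonds. H3-N2 and H6-C1 have to form, and H3-N3 and B6-H6 have to break. As drawn, from left to right, this step is a transfer of two hydrogens from an amine borane to an imine.

Now read the left side of the reaction with me. The nitrogen N3 carries H3, a second hydrogen and a methoxymethyl group, and it is bonded to the boron B6, which carries H6 and two further hydrogens. As drawn, N3 bears a formal plus charge and B6 a formal minus charge. In the imine, C1 carries a methyl group and one hydrogen, N2 carries a methyl group, and a double bond joins C1 and N2.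

On the right side, B6 and N3 are still bonded to each other and neither bears a charge. C1 now bears the former H6, N2 now bears the former H3, and C1-N2 drops to a single bond. Each hydrogen moves from the amine borane to the imine: H3 from N3 to N2, H6 from B6 to C1.

Before we walk along the path, here are two conventions, so that the numbers mean something to you: energies are given in electronic energy at B3LYP-D3(BJ)/def2-SVP in the gas phase, unless something else is named, and a barrier is counted from the complex of the two partners, and bond orders are Wiberg bond orders in the IAO basis. The path runs in one stage.

Where does the transition state lie? The transition state lies at 42% of the stretch of the path in which the bonds change.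

How far have the four bonds changed there? The four forming and breaking bonds have made 36% of their change in bond order at the transition state, on average: by that measure (under 40% early, over 60% late) it is early; where it lies on the way, in per cent of the stretch, is another measure.

How high is the barrier? The calculation gives a barrier in electronic energy above the complex of the two partners at B3LYP-D3(BJ)/def2-SVP in the gas phase that comes to 17.6 kcal/mol. Right beside it stands a barrier in electronic energy above the complex of the two partners at ωB97M-V/def2-TZVP//B3LYP-D3(BJ)/def2-SVP in the gas phase that comes to 21.3 kcal/mol.

Now follow the path onward and watch H3 with N3 and N2, and H6 with B6 and C1: 49% into the stretch of the path in which the bonds change, the electronic energy at B3LYP-D3(BJ)/def2-SVP in the gas phase stands at 14.5 kcal/mol above the complex of the two partners; H3-N2 is 1.12 Å long (bond order 0.64), H6-C1 is 1.53 Å long (0.39), H3-N3 is 1.47 Å long (0.26), B6-H6 is 1.40 Å long (0.53). Then stay with the four bonds H3-N2, H6-C1, H3-N3 and B6-H6: 95% into that stretch the energy stands at -12.3 kcal/mol; H3-N2 is 1.02 Å long (bond order 0.88), H6-C1 is 1.12 Å long (0.85), H3-N3 is 2.03 Å long (0.03), B6-H6 is 1.89 Å long (0.08).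

At 95% of that stretch the path is not yet at its end: the energy there lies 7.6 kcal/mol above the minimum at the product end of the path. The whole step comes with a -19.9 kcal/mol reaction energy in electronic energy between the minima at the two ends of the path at B3LYP-D3(BJ)/def2-SVP in the gas phase.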